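The bonds to be made and broken are named by the atom labels of `CO[C@H:4](C)[CH2:3][S@:7](C)=[O:8]>>CO[C:4](C)=[CH2:3].C[S:7][OH:8]`. As drawn, from left to right, this step is a sulfoxide syn elimination. One bond forms, H4-O8, and two break, H4-C4 and C3-S7. The left side is a single molecule, `CO[C@H:4](C)[CH2:3][S@:7](C)=[O:8]`, a sulfoxide in which the sulfur atom S7 carries the oxygen atom O8 and a methyl group and is joined to the carbon chain through C3. The methylene carbon C3 links S7 to C4. C4 bears H4, a methoxy group and a methyl group. Both C4 and S7 are drawn as stereocentres. The right side is two molecules. The first, `[CH2:3]=[C:4](C)OC`, is an enol ether: C4-C3 rises to a double bond, and C3 is now a terminal methylene carbon. The second, `C[S:7][OH:8]`, is methanesulfenic acid, in which O8 carries the former H4 and the sulfur-oxygen link, drawn double in the sulfoxide, is drawn single. Neither product molecule has a stereocentre. The level is B3LYP-D3(BJ)/def2-SVP in the gas phase, for geometries and harmonic frequencies too; in this class one molecule becomes two; both reaction energies are taken between the separate, relaxed molecules of the two sides, the reactant side's energy being taken off the product side's; each species counts as an ideal gas at 1 atm, 298.15 K. The correction of this step is -15.5 kcal/mol: its reaction energy is 6.3 kcal/mol in electronic energy and -9.2 kcal/mol in free energy. One molecule ends as two, so vibration has turned into free motion: the entropy term alone comes to -13.3 kcal/mol; the rest of the correction, -2.2 kcal/mol, is zero-point energy and thermal enthalpy. Class aside, over 8,144 computed steps in which one molecule becomes two, none larger than 24 non-hydrogen atoms, the median correction is -15.1 kcal/mol, four in five from -17.1 kcal/mol to -13.3 kcal/mol; for a step whose class is not counted, that gives: electronic reaction energy less 15.1 kcal/mol, margin 2.0 kcal/mol. That margin comes from the steps counted, most of which lose a small molecule, and does not hold for every class: many steps that split a molecule take off about 18 kcal/mol. In this one class 93 steps are counted: median correction -15.5 kcal/mol, four fifths of them between -17.1 kcal/mol and -14.4 kcal/mol; this step lies inside that range. With the class known, take 15.5 kcal/mol off a further step's electronic reaction energy to get the one in free energy, with a margin of 1.6 kcal/mol, that range's farthest reach from its median; what the margin covers is the correction's spread, not the error of a reaction energy. For this step the count of molecules alone leads to -8.8 kcal/mol, the calculation to -9.2 kcal/mol: a gap of 0.4 kcal/mol, inside the count's margin of 2.0 kcal/mol. The class's rule on this step: 6.3 kcal/mol less 15.5 kcal/mol gives -9.2 kcal/mol, which is the computed value to the tenth; on this step the class's rule is the closer of the two.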